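On the left of `C[CH2:8][O:2][NH:1]CN>>C[CH2:8][N@H+:1](CN)[O-:2]`, a methyl group sits next to the reacting carbon C8, a methylene carbon, and an aminomethyl group and one hydrogen sit on N1. In this step, as in every member of its class, a carbon-nitrogen bond forms and a carbon-oxygen bond breaks; the members are steps that start from one molecule, all from two public data sets and recomputed here. The sorting looks at the changing bonds and at which of them share an atom, at nothing beyond in the molecule; the members hold up to 10 non-hydrogen atoms. The reactant is an open chain of six non-hydrogen atoms and carries no formal charge. O2 has two neighbours, C8 and N1, and bears no hydrogen. N1 has three neighbours: O2, the aminomethyl carbon and its hydrogen. The aminomethyl group ends in a primary amino nitrogen with two hydrogens. C8 bears two hydrogens besides the methyl group and O2. Both changing bonds meet at C8: C8-O2 breaks and C8-N1 forms, in the same step. The atom that receives C8 is the direct neighbour of the atom that releases it. In the product, the C8-N1 bond is new: N1 now bears the ethyl group, O2, the aminomethyl group and its hydrogen, with a formal positive charge, and O2, bonded to N1 alone, bears a formal negative charge. Those four groups on N1 are all different, and the drawing fixes one configuration at this centre. Barriers from the minimum at the reactant end of the path, in electronic energy, in the gas phase, on geometries optimised at B3LYP-D3(BJ)/def2-SVP. Between M06-2X/def2-TZVP and ωB97M-V/def2-TZVP this step's barrier moves by -2.4 kcal/mol: from 77.1 kcal/mol to 74.7 kcal/mol. The 120 steps of its class computed alike show -2.3 kcal/mol in the median for that change, eight of ten between -3.1 kcal/mol and -0.2 kcal/mol: this step lies inside that span. For a next step of this class computed alike, add the class's median to its barrier at M06-2X/def2-TZVP and allow 2.1 kcal/mol either way for the barrier at ωB97M-V/def2-TZVP: of the steps counted, eight of ten or more bear that out. If nothing is added, this step's barrier at M06-2X/def2-TZVP is 2.4 kcal/mol off the one at ωB97M-V/def2-TZVP; the class's median added gives a sum of 74.8 kcal/mol, 0.1 kcal/mol away: within the allowance. The 120 steps counted include this step.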